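A: Start with what lay in front of the forecaster: the structures, the bonds that change, and the question of how high and what shape. The numbers of the calculation stayed hidden from it.

B: Which structures?

A: The step as drawn is `CN(C)C(=O)[CH2:6][C:8](C)(C)[S@@:2](C)=[O:5]>>CN(C)C(=O)[CH:6]=[C:8](C)C.C[S:2][OH:5]`.

A: As drawn, from left to right, this step is a sulfoxide syn elimination.

B: What can anyone read off that drawing?

A: H6-O5 forms, H6-C6 breaks and C8-S2 breaks. C6-C8 rises to a double bond, and S2-O5 drops to a single bond. C6 carries the dimethylamide carbonyl group, and C8 carries two methyl groups. The sulfur keeps its methyl group and leaves with O5 and H6.

B: So how did the forecaster get from that drawing to a barrier?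

A: The forecaster pictured O5 abstracting H6 from C6 during cleavage of C8-S2, all in one cyclic arrangement. It reasoned that this unimolecular path would need no external base. It expected the amide carbonyl beside C6 to acidify H6 and to take up the negative character developing on C6. It reasoned that the tertiary C8 should leave a well-stabilised alkene carbon. The forecaster argued that conjugation of the new alkene with the amide should stabilise the product side and be partly felt in the transition state. All of this should put the barrier beneath that of an unactivated case.

B: And the shape of the transition state?

A: The forecaster pictured the hydrogen transfer as roughly synchronous with carbon-sulfur cleavage. H6 should sit about midway between C6 and O5. The transition state should then lie in the central region of the path. The forecaster concluded with a figure for the barrier and a length each for H6-C6 and H6-O5.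

B: Now the calculation. Where does the hydrogen stand?

A: For the carbon-hydrogen bond, the calculation starts from H6-C6 at 1.11 Å at the reactant end of the path. The optimised structure then has H6-C6 at 1.38 Å at the transition state, and the forecast of 1.38 Å for H6-C6 is exactly the calculated value and counts as a hit.

B: And on the oxygen side?

A: That bond ends at H6-O5 at 0.97 Å at the product end of the path. The computed geometry holds H6-O5 at 1.24 Å at the transition state, and the forecast of 1.22 Å for H6-O5 is 0.02 Å shorter than the calculated value and counts as a hit.

B: What about the bond to sulfur?

A: The calculation has C8-S2 at 1.91 Å at the reactant end of the path, and then C8-S2 at 2.29 Å at the transition state.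

B: How high is the climb to that structure?

A: First the convention: the level is ωB97M-V/def2-TZVP//B3LYP-D3(BJ)/def2-SVP in the gas phase, the energies are given in electronic energy and a barrier is counted from the minimum at the reactant end of the path, unless something else is named. The step as a whole comes with a 7.0 kcal/mol reaction energy at ωB97M-V/def2-TZVP//B3LYP-D3(BJ)/def2-SVP in the gas phase, in electronic energy, between the minima at the two ends of the path. The climb comes out as a 26.0 kcal/mol barrier at ωB97M-V/def2-TZVP//B3LYP-D3(BJ)/def2-SVP in the gas phase, in electronic energy, above the minimum at the reactant end of the path. The blind forecast of 23.0 kcal/mol for the barrier in electronic energy above the minimum at the reactant end of the path at ωB97M-V/def2-TZVP//B3LYP-D3(BJ)/def2-SVP in the gas phase lies 3.0 kcal/mol under the calculated value.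

B: How far have the bonds come at the top?

A: By bond order is meant the Wiberg bond order in the IAO basis, by charge the IAO charge, at B3LYP-D3(BJ)/def2-SVP. The three bonds show a bond order of 0.45 for H6-O5 at the transition state, a bond order of 0.43 for H6-C6 and a bond order of 0.49 for C8-S2. H6-C6 has covered 54% of the way to its product bond order, and H6-O5 has covered 52% of the way to its product bond order. C8-S2 has covered 38% of the way to its product bond order. At the transition state, H6-C6 is further along than C8-S2. The three forming and breaking bonds have made 48% of their change in bond order on average at the transition state. The blind forecast that the transition state would be central holds: the saddle point is central.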